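One group is all that changes between the alkynes `COC(=O)CC[C:8]#[CH:9]` and `CCOC[C:8]#[CH:9]`: the methylene on C8 carries a (methoxycarbonyl)methyl group in one and an ethoxy group in the other. The partner in both is `C/[N+:4]([CH2-:3])=[CH:6]/C`, drawn with the negative charge on C3, the positive charge on N4 and a double bond from N4 to C6, and C6 bears a methyl group. The reaction of the (methoxycarbonyl)methyl member is drawn as `C/[N+:4]([CH2-:3])=[CH:6]/C.COC(=O)CC[C:8]#[CH:9]>>COC(=O)CC[C:8]1=[CH:9][CH2:3][N:4](C)[C@@H:6]1C`, and that of the ethoxy member as `C/[N+:4]([CH2-:3])=[CH:6]/C.CCOC[C:8]#[CH:9]>>CCOC[C:8]1=[CH:9][CH2:3][N:4](C)[C@@H:6]1C`.

Reading the drawings, C6 joins C8 and C3 joins C9. Two bonds form, C6-C8 and C3-C9, and the atoms C3, N4, C6, C8 and C9 close a ring. C6-N4 drops to a single bond. C8 and C9 are the alkyne carbons, and C8 gains a bond while the methylene next to it gains none. So the varied group stands on no reacting atom, and it sits one carbon away from C8.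

That leaves several open questions. Does the barrier respond to a change placed there? How do the two new bonds stand at the transition state? Do the reacting carbons carry different charges? Where does the step end?

On the energies, what follows is electronic energy at ωB97M-V/def2-TZVP on geometries from B3LYP-D3(BJ)/def2-SVP in the gas phase, with each barrier counted from the separated molecules, wherever nothing else is named. In the calculation, going from the (methoxycarbonyl)methyl member to the ethoxy member lowers the barrier in electronic energy above the separated molecules at ωB97M-V/def2-TZVP//B3LYP-D3(BJ)/def2-SVP in the gas phase by 1.3 kcal/mol, from 1.9 kcal/mol to 0.6 kcal/mol.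

Now the transition states, and a word on terms: by bond order is meant the Wiberg bond order in the IAO basis, by charge the IAO charge, at B3LYP-D3(BJ)/def2-SVP. As for position on the path, the transition state is early in both members.

The methylene with the varied group stands on C8. The bond to ask about next is C6-C8, set against C3-C9 at the terminal alkyne carbon. Start with the ester chain: C3-C9 and C6-C8 are about equally far along at the transition state of the (methoxycarbonyl)methyl member. Turn to the ether chain: at the transition state of the ethoxy member, C3-C9 and C6-C8 are about equally far along.

What about the charges on C3, C6, C8 and C9, and the share of change in each new bond? Side by side, the two members are about the same in the share of its change in bond order that C6-C8 has made, the share of its change in bond order that C3-C9 has made, the charge on C6, the charge on C3, the charge on C8 and the charge on C9, all at the transition state.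

Both products, `COC(=O)CC[C:8]1=[CH:9][CH2:3][N:4](C)[C@@H:6]1C` and `CCOC[C:8]1=[CH:9][CH2:3][N:4](C)[C@@H:6]1C`, hold a five-membered ring with a double bond between C8 and C9. For where the step ends, the reaction energy in electronic energy between the separate, relaxed molecules of the two sides at ωB97M-V/def2-TZVP//B3LYP-D3(BJ)/def2-SVP in the gas phase for the (methoxycarbonyl)methyl member, -85.5 kcal/mol, and that for the ethoxy member, -86.2 kcal/mol, are about the same.

Back to the barrier, the barrier in electronic energy above the separated molecules at B3LYP-D3(BJ)/def2-SVP in the gas phase for the (methoxycarbonyl)methyl member, -1.3 kcal/mol, and that for the ethoxy member, -2.2 kcal/mol, are about the same.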